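The ring of the reactant in `N#CC[C:9]1=[CH:2][C:3](=O)[C@@H:7]1Cl>>N#CC/[C:9]([CH:2]=[C:3]=O)=[CH:7]/Cl` holds four carbon atoms. C3 carries the carbonyl oxygen and is bonded to C2 on one side and to C7 on the other. C7 is the saturated ring carbon: it bears a chlorine atom and a hydrogen atom and is joined to C9. C9 carries the cyanomethyl group and is double-bonded to C2, which bears a hydrogen atom. The chlorine atom stands on C7, so it sits at one end of C3-C7, and the carbonyl group stands at the other end of that bond. The cyanomethyl group stands one atom away from it, on C9. As drawn, C3-C7 breaks and no bond forms. C3-C2 rises to a double bond, C9-C7 rises to a double bond, and C2-C9 drops to a single bond. On the product side the chlorine atom is still on C7 and the cyanomethyl group is still on C9.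

As drawn, from left to right, this step is an electrocyclic ring opening of a cyclobutenone to a vinylketene.

From these structures one would expect a single concerted event. The forecaster reasoned that the bond reorganisation and the rotation of the chlorine-bearing carbon would occur together. It reasoned that no intermediate would lie on the way, and it concluded that the path would run in one stage. For the height of the barrier, the chlorine atom should ease the opening somewhat by stabilising developing allylic character at C7. The cyanomethyl group was expected to be electronically mild and, mistakenly, to offer a little conjugative relief; in fact its saturated carbon keeps the nitrile out of conjugation with the ring. The forecaster reasoned that a ketene should be less demanding to reach than an ordinary diene, and it concluded that the barrier should lie below that of a plain cyclobutene opening. The forecaster argued that the gain from opening the ring would be balanced against the cost of forming a ketene. It expected the transition state to sit roughly midway. The breaking bond should be stretched there, and the new pi bonds should be partly formed. The forecaster judged that position central.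

The path can now be traced from the reactant end, under one convention for its numbers. Barriers are counted from the minimum at the reactant end of the path; unless something else is named they are given in electronic energy, in the gas phase, at B3LYP-D3(BJ)/def2-SVP. By bond order is meant the Wiberg bond order in the IAO basis.

The bond to watch is C3-C7, the one that breaks. One point near the start of the stretch gives the energy and the state of that bond. 3% into the stretch of the path in which the bonds change, the electronic energy at B3LYP-D3(BJ)/def2-SVP in the gas phase stands at 13.3 kcal/mol above the minimum at the reactant end of the path; C3-C7 is 1.68 Å long (bond order 0.84).

Where does the transition state lie? The transition state lies at 55% of the stretch of the path in which the bonds change. How does the change in the breaking bond sit on the same scale? C3-C7 is half changed at 48% of that stretch. The blind forecast that the transition state would be central holds: judged by how far the bond changes have come, the transition state is central.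

The same bond is the thing to look at in the transition state. 55% into the stretch of the path in which the bonds change, the electronic energy at B3LYP-D3(BJ)/def2-SVP in the gas phase stands at 33.1 kcal/mol above the minimum at the reactant end of the path; C3-C7 is 2.14 Å long (bond order 0.40). The point at 55% of that stretch is not the path's end: its energy stands 39.3 kcal/mol above the minimum at the product end of the path. The path has a reaction energy in electronic energy between the minima at the two ends of the path at B3LYP-D3(BJ)/def2-SVP in the gas phase that comes to -6.2 kcal/mol.

How high is this saddle point? The climb to it comes out as a 33.1 kcal/mol barrier in electronic energy above the minimum at the reactant end of the path at B3LYP-D3(BJ)/def2-SVP in the gas phase. Beside it stands a 35.8 kcal/mol barrier in electronic energy above the minimum at the reactant end of the path at ωB97M-V/def2-TZVP//B3LYP-D3(BJ)/def2-SVP in the gas phase. On the height of that climb, the blind forecast of 27.0 kcal/mol for the barrier in electronic energy above the minimum at the reactant end of the path at B3LYP-D3(BJ)/def2-SVP in the gas phase lies 6.1 kcal/mol under the calculated value. As for the shape of the path, the blind forecast that the path would run in one stage holds: the path runs in one stage.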